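In `C[C:7]1(C)[CH2:5][N:9](c2cccc(C#N)c2)[C:2]1=O>>C[C:7](C)=[CH2:5].N#Cc1cccc([N:9]=[C:2]=O)c1`, two methyl groups sit on C7 and a carbonyl oxygen sits on C2, while N9 bears a phenyl ring with a cyano group meta to the ring carbon attached to nitrogen. C5 bears two hydrogens.

The step drawn here, read from left to right, is a [2+2] cycloreversion of a beta-lactam to an alkene and an isocyanate.

What is the molecule on the left? `C[C:7]1(C)[CH2:5][N:9](c2cccc(C#N)c2)[C:2]1=O` is a four-membered ring with the ring bonds C2-C7, C7-C5, C5-N9 and N9-C2. N9 and C2 form the amide link of the lactam, and N9 carries no hydrogen. C7 carries none either: its four bonds go to the two methyl carbons, to C5 and to C2. C5 is the methylene between C7 and N9.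

Which bonds are cut? Two bonds break: C7-C2 and C5-N9. They share no atom, and each is a ring bond, so the ring opens at two places and the reactant comes apart into two molecules.

What is new on the right? The alkene `[CH2:5]=[C:7](C)C` holds C7 and C5: C7-C5 rises to a double bond, and beside that bond C7 bears its methyl groups and C5 its hydrogens. The isocyanate `N#Cc1cccc([N:9]=[C:2]=O)c1` holds N9 and C2: N9-C2 rises to a double bond, so that C2 now has double bonds to both N9 and its oxygen, and N9 bears the cyanophenyl ring as its one other substituent.

The class here is one where one molecule passes through the saddle point; the barriers stand above the reactant at its lowest located minimum, and B3LYP-D3(BJ)/def2-SVP supplied energies, geometries and harmonic frequencies, for an ideal gas at 298.15 K and 1 atm.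

To the electronic barrier are added the changes in zero-point energy and thermal enthalpy and the entropy term, which is minus the temperature times the change in entropy.

This step's correction, -4.3 kcal/mol, is the barrier in free energy, 52.6 kcal/mol, less the electronic barrier, 56.9 kcal/mol.

Taken alone the entropy term amounts to -1.6 kcal/mol; with one molecule, translation is kept and rotation nearly so, and what changes is vibration.

With 46 of the class's steps counted the median correction is -3.9 kcal/mol; four in five range from -4.8 kcal/mol to -2.3 kcal/mol; the step told here lies inside that range.

Once 3.9 kcal/mol was taken off, the electronic barrier came within the margin, 1.6 kcal/mol, of the barrier in free energy in at least four of five counted steps; estimate a further step likewise.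

Applied here the rule yields 53.0 kcal/mol, the calculation 52.6 kcal/mol; that leaves 0.4 kcal/mol, which is inside the margin.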